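I start with what the drawing gives me. The step is `COC(OC)/[CH:2]=[CH:7]/[CH2:3][SiH2:5]C>>COC(OC)[C@@H:2]([CH:7]=[CH2:3])[SiH2:5]C`. I take the left side atom by atom. Si5 carries a methyl group and two hydrogens, and it is bonded to the methylene carbon C3. C3 is bonded to C7. C7 is joined to C2 by a double bond. C2 carries one hydrogen and the dimethoxymethyl group, a single carbon with two methoxy groups and a hydrogen of its own. So the silicon stands at one end of a three-carbon chain, and the dimethoxymethyl group stands at the other end.

Now the right side. Si5 sits on C2, and C2 carries Si5, the dimethoxymethyl group, one hydrogen and C7. C2 is drawn as a stereocentre. C7 and C3 make up a vinyl group, with C3 as a methylene end. The silicon keeps its methyl group and both hydrogens. The methoxy groups stay as they are. No ring forms or opens, and both sides have the same formula.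

The step drawn here, read from left to right, is a 1,3-silyl shift of an allylsilane.

I commit to the bookkeeping. Si5-C2 forms. Si5-C3 breaks. C3-C7 rises to a double bond, and C7-C2 drops to a single bond. Each chain carbon has a role I can name: C3 gives up the silicon, C2 receives it, and C7 stays bonded to both.

I fix the conventions for the numbers. Energies are given in electronic energy at B3LYP-D3(BJ)/def2-SVP in the gas phase, unless something else is named, and a barrier is counted from the minimum at the reactant end of the path. Also, the bond orders are of Wiberg's kind, in the IAO basis.

I watch Si5 and its two carbons, C2 and C3. 2% of the way along the stretch of the path in which the bonds change the electronic energy at B3LYP-D3(BJ)/def2-SVP in the gas phase lies 24.7 kcal/mol above the minimum at the reactant end of the path; Si5-C2 measures 2.79 Å (bond order 0.04), Si5-C3 measures 1.95 Å (0.80).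

Where does the transition state lie? 53% of the stretch of the path in which the bonds change lies before the transition state.

What do Si5-C2 and Si5-C3 look like at that point? 53% of the way along the stretch of the path in which the bonds change the electronic energy at B3LYP-D3(BJ)/def2-SVP in the gas phase lies 50.5 kcal/mol above the minimum at the reactant end of the path; Si5-C2 measures 2.34 Å (bond order 0.25), Si5-C3 measures 2.35 Å (0.25).

How high is the top of the path? The calculation gives a barrier of 50.5 kcal/mol above the minimum at the reactant end of the path, in electronic energy at B3LYP-D3(BJ)/def2-SVP in the gas phase. Beside it stands a barrier of 48.4 kcal/mol above the minimum at the reactant end of the path, in electronic energy at ωB97M-V/def2-TZVP//B3LYP-D3(BJ)/def2-SVP in the gas phase.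

How far have the changing bonds come at the transition state? At the transition state the two forming and breaking bonds stand, on average, at 51% of their change in bond order; under 40% counts as early and over 60% as late, so it is central; the per cent of the stretch measures something else, the place on the way. The path runs in one stage.

I look at Si5, C2 and C3 once more. 97% of the way along the stretch of the path in which the bonds change the electronic energy at B3LYP-D3(BJ)/def2-SVP in the gas phase lies 27.9 kcal/mol above the minimum at the reactant end of the path; Si5-C2 measures 1.99 Å (bond order 0.76), Si5-C3 measures 2.75 Å (0.05).

From the point at 97% of that stretch the energy has 27.7 kcal/mol yet to fall to the minimum at the product end of the path. The step as a whole comes with a reaction energy of 0.2 kcal/mol between the minima at the two ends of the path, in electronic energy at B3LYP-D3(BJ)/def2-SVP in the gas phase.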